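`c1cccc(c1)-c1c(OC)c2c(c(c1)OC)c1c(c3c(c(OC[CH:7]=[CH2:2])[c:5]1)OC(C)(C)C=C3)o2`

The bonds to watch are C2-C5 and C2-C7, and you read both off the drawn reaction: `c1cccc(c1)-c1c(OC)c2c(c(c1)OC)c1c(c3c(c(OC[CH:7]=[CH2:2])[c:5]1)OC(C)(C)C=C3)o2>>c12c(c3c(OC(C=C3)(C)C)c3[c:5]2[CH2:2][CH:7]CO3)oc2c(c(cc(c12)OC)-c1ccccc1)OC`. What has to be made? C2-C5 forms, joining C5, the aryl radical carbon, to C2, the terminal methylene carbon of the allyl group. And what gives way? In the reactant C2-C7 is the double bond of that allyl group, and in the product C2-C7 becomes single, with the radical now drawn on C7. As drawn, no bond breaks outright.

The step is a closure of a six-membered ring by an aryl radical onto an allyl group. Count the new ring in the product and you reach six atoms, one of them oxygen. What sits next to the reacting atoms? C7 carries the methylene group joined to oxygen, and that oxygen stands on the ring carbon next to C5. The other ring neighbour of C5 is a fusion carbon of the furan ring. So both reacting ends belong to one molecule.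

How far apart are C2 and C5 at the saddle point, and how much has the double bond stretched there? The reactant has a C2-C7 separation of 1.32 Å at the reactant end of the path. The calculation gives C2-C5 measuring 2.34 Å in the transition state and C2-C7 at 1.34 Å at the saddle point. And the product? There you find C2-C5 of length 1.51 Å at the end of the path and C2-C7 at 1.48 Å at the path's product end.

Now the energies. For these, gas-phase free energy (low modes after Grimme, 298 K, 1 atm) is meant, measured from the minimum on the reactant side. Behind both energies and geometries stands a neural network potential, OrbMol v2. How high is the climb? This step has a 6.5 kcal/mol barrier. And where does it come out? The computation gives a reaction energy that comes to -36.3 kcal/mol from one end of the path to the other. The path was followed from a single starting conformer. The potential stands in for ωB97M-V/def2-TZVPD.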